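Which bonds have to be made and broken in this step, `C[C:8]#[N+:4][N-:6][C:5](c1ccccc1Cl)=[O:2]>>C[c:8]1[n:4][n:6][c:5](-c2ccccc2Cl)[o:2]1`?

As drawn, from left to right, this step is a ring closure of an N-acyl nitrile imine to a 1,3,4-oxadiazole.

The bond to make is C8-O2, and the drawing has no bond that breaks. In the reactant the atoms run in a chain from C8 through N4 and N6 to C5 and O2. C8 is triply bonded to N4, N4 bears a formal plus charge, and N6 bears a formal minus charge. C5 is the carbon of a carbonyl group, with O2 as its oxygen. C8 carries a methyl group. C5 carries an ortho-chlorophenyl group, a benzene ring with its chlorine on the carbon next to the one bonded to C5. Once O2 bonds to C8, the chain has closed into a five-membered ring of C8, N4, N6, C5 and O2, and the product as drawn has no formal charges. C8-N4 goes from a triple to a double bond. N6-C5 rises to a double bond, and C5-O2 drops to a single bond.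

Nothing was optimised in a solvent model: the gas-phase geometries are kept, and the energy in such a model is computed on them as they are; as its zero a barrier has the reactant at its lowest located minimum; every barrier here is an electronic energy at B3LYP-D3(BJ)/def2-SVP. The barrier of this step is 6.3 kcal/mol in the gas phase, 8.0 kcal/mol in a conductor-like polarizable continuum model of acetonitrile: a change of +1.7 kcal/mol. Taking the 134 counted steps of the class together, eight of ten shifts lie from +0.6 kcal/mol to +1.9 kcal/mol, around a median of +1.5 kcal/mol; this step is one of the counted; it lies within that span. As for a further step of this class, to get the barrier in the conductor-like model of acetonitrile, add 1.5 kcal/mol to the one in the gas phase; the margin that goes with the estimate is 0.9 kcal/mol (so far does the span reach from its median); no error of a continuum model is in that margin, only the spread of the shift; the margin of this class is larger than half of its median shift (0.9 kcal/mol against 1.5 kcal/mol): in eight of ten counted steps the barrier shifts the same way, by +0.6 kcal/mol at one end and +1.9 kcal/mol at the other. Taking this step as the case, 6.3 kcal/mol plus 1.5 kcal/mol is 7.8 kcal/mol; computed in the conductor-like model of acetonitrile, the barrier is 8.0 kcal/mol, so that 0.2 kcal/mol lies between the two, inside the margin; with nothing added the gap would be 1.7 kcal/mol.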